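`C[CH:8]=O.CO/C(C)=[N:7]\[H]`

Which groups sit at the reacting atoms? The aldehyde `C[CH:8]=[O:1]` has a methyl group and a hydrogen on C8, and O1 is doubly bonded to C8. The partner `[H]/N=[C:3](/C)[O:10]C` has a methyl group and the methoxy oxygen O10 on C3, and C3 is doubly bonded to a nitrogen that bears a hydrogen. In the labels of channel 1 this nitrogen is N7, its hydrogen is H7 and the aldehyde hydrogen is H8.

What can these two molecules do with each other? One branch is channel 2, drawn as `C[CH:8]=[O:1].[H]/N=[C:3](/C)[O:10]C>>[H]/N=[C:3](/C)[O:1][CH:8](C)[O:10]C`. Here O10-C8 and C3-O1 form, C3-O10 breaks and C8-O1 drops to a single bond. In the product O10 is bonded to C8, and O1 bridges C8 and C3. The other branch is channel 1, drawn as `C[CH:8]=O.CO/C(C)=[N:7]\[H]>>CO/C(C)=[N:7]/[C:8](C)=O.[H][H]`. Here N7-C8 and H7-H8 form, while C8-H8 and N7-H7 break. The product side holds two molecules, and one of them is dihydrogen. At each saddle point the reacting atoms form a ring of four atoms.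

What would one expect from these drawings? The forecaster reasoned that channel 1 would force two strong bonds to break with almost no help from the carbonyl or imidate pi systems. It argued that two hydrogens would have to meet head-on there. It thought that channel 2 would use oxygen lone pairs to attack polarised carbons. In the forecaster's view the imidate nitrogen lone pair should help push out O10. The forecaster expected that channel 2 would have the lower barrier, and it judged that the gap would be large.

The level is B3LYP-D3/TZVP in the gas phase and the energies are given in electronic energy, unless something else is named; a barrier is counted from the separate reactants, each as the data set optimised it on its own. The energies are the RGD1 data set's own, at B3LYP-D3/TZVP; the set assigned each saddle point to its reaction with a trained classifier and reports no path followed from any of them at a DFT level; bond orders and charges are ours, at B3LYP-D3(BJ)/def2-SVP on the data set's geometries. The blind forecast that channel 2 would have the lower barrier holds: the barrier in electronic energy at B3LYP-D3/TZVP in the gas phase (above the separate reactants, each as the data set optimised it on its own) on channel 2, 46.3 kcal/mol, is lower than that on channel 1, 64.7 kcal/mol. Now the size of the separation: the blind forecast of 35.0 kcal/mol for the gap by which channel 2 would lie below the other, both barriers taken in electronic energy at B3LYP-D3/TZVP in the gas phase (above the separate reactants, each as the data set optimised it on its own), came out 16.6 kcal/mol too large.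

What can be said of the outcome? The barrier in electronic energy at B3LYP-D3/TZVP in the gas phase (above the separate reactants, each as the data set optimised it on its own) of channel 2 lies 18.4 kcal/mol below that of channel 1. No winner is named among these channels: the data set holds further channels from this reactant that are not told here.

And the two product sides? The reaction energy in electronic energy at B3LYP-D3/TZVP in the gas phase (between the molecules of the two sides, each as the data set optimised it on its own) on channel 2, -10.1 kcal/mol, is lower than that on channel 1, 0.4 kcal/mol.

Now the saddle points. By bond order is meant the Wiberg bond order in the IAO basis, by charge the IAO charge, at B3LYP-D3(BJ)/def2-SVP on the data set's geometries. The transition state is central in both channels.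

How far has each bond changed in channel 2? The three forming and breaking bonds have made 48% of their change in bond order on average at the transition state of channel 2. Channel 2 also shows a synchronicity of 0.79 at the transition state of channel 2. Among its bonds, O10-C8 is further along than C3-O1 at the transition state of channel 2, and at the transition state of channel 2, C3-O1 is less advanced than C3-O10.

And in channel 1? The four forming and breaking bonds have made 52% of their change in bond order on average at the transition state of channel 1. Channel 1 also shows a synchronicity of 0.74 at the transition state of channel 1. Take N7-C8: at the transition state of channel 1, N7-C8 is further along than H7-H8, and N7-C8 is further along than N7-H7 at the transition state of channel 1. Then C8-H8: C8-H8 is further along than H7-H8 at the transition state of channel 1, and C8-H8 is further along than N7-H7 at the transition state of channel 1.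

What charges do the four ring atoms carry? The carbons of channel 2 carry 0.31 e on C8 at the transition state of channel 2 and 0.39 e on C3. Its oxygens carry -0.57 e on O1 and -0.35 e on O10. The hydrogens of channel 1 carry -0.29 e on H8 at the transition state of channel 1 and 0.23 e on H7. The other two ring atoms carry 0.43 e on C8 and -0.30 e on N7.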